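How close does the tert-butyl radical stand to the substrate at the transition state?

The step as drawn is `C([C@H]1OC(=O)[C:7]([C@H]1CC1C(=O)CCC=1C)=[CH2:1])C(C)=O.C[C:5](C)C>>[C:5](C)(C)(C)[CH2:1][C:7]1[C@@H](CC2C(=O)CCC=2C)[C@H](OC1=O)CC(=O)C`.

As drawn, the step is an attack of a carbon radical on the methylene carbon of an alkene that bears a carbonyl group.

Which bonds change? C1-C5 forms between the methylene carbon of the substrate and the central carbon of the tert-butyl radical, and C1-C7 turns into a single bond. No bond breaks.

What surrounds the reacting atoms? C1 carries two hydrogens, and C5 carries three methyl groups. The substrate holds a five-membered ring of four carbons and one oxygen. C7 belongs to that ring, bonded to the ring's carbonyl carbon and to a ring carbon that bears a side chain with a further ring. In the product, C7 has three bonds and holds the unpaired electron.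

How far apart are the two carbons at the transition state, and what has become of the double bond? The substrate shows C1-C7 of length 1.32 Å at the start of the path. The transition state has C1-C5 measuring 2.39 Å at the saddle point, alongside C1-C7 measuring 1.34 Å in the transition state. The optimised product has a C1-C5 separation of 1.56 Å at the product end of the path, alongside C1-C7 measuring 1.48 Å at the path's end.

What is the barrier? For the answer, the measure is gas-phase electronic energy, from the two partners' complex. OrbMol v2 (a neural network potential) produced the geometries and energies. The computation shows a 1.2 kcal/mol barrier. A single conformer and arrangement of the partners was followed, and a lower one is not ruled out.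

What separates the two sides in energy? This step has a reaction energy that comes to -29.1 kcal/mol from one end of the path to the other. The potential mimics ωB97M-V with def2-TZVPD.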